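`C[C:3](=[O:2])[N-:8][N+:5]#[C:1]c1ccccn1`

C1-O2 is the one bond that has to be made: O2 of the carbonyl group attaches to C1 at the far end of the chain, so C3, O2, C1, N5 and N8 close into a ring. No bond breaks outright. Three bonds change their order in the drawn structures. C3-O2 drops to a single bond. C1-N5, a triple bond in the reactant, drops to a double bond. N8-C3 rises to a double bond. The whole change, with the reacting atoms labelled, is `C[C:3](=[O:2])[N-:8][N+:5]#[C:1]c1ccccn1>>C[c:3]1[o:2][c:1](-c2ccccn2)[n:5][n:8]1`.

The reactant, `C[C:3](=[O:2])[N-:8][N+:5]#[C:1]c1ccccn1`, is an open-chain molecule, neutral overall, with a formal positive charge on N5 and a formal negative charge on N8. Its chain runs from C3 through N8 and N5 to C1. C3 is the carbonyl carbon of an acetyl group: it carries a methyl group and O2, and its remaining bond goes to N8. N8 bears no hydrogen and is bonded to C3 and N5 alone. C1 carries one substituent, a pyridine ring, attached through the ring carbon next to the ring nitrogen.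

The product, `C[c:3]1[n:8][n:5][c:1](-c2ccccn2)[o:2]1`, is a neutral oxadiazole with no formal charges drawn. Its five-membered ring holds one oxygen, two nitrogens and two carbons. In that ring O2 stands between C3 and C1, and N5 and N8 are neighbours. The methyl group stays on C3, at one side of O2. The pyridine ring stays on C1, at the other side of O2, and it is unchanged as drawn.

This reaction's class has a card, which rests on 36 reactions of our own computing; each is, as drawn, a ring closure of an N-acyl nitrile imine to a 1,3,4-oxadiazole, and has a path that joins its two ends; all of them start from a nitrile imine with a carbon-bound group on the nitrile carbon and an acyl, methoxycarbonyl, dimethylcarbamoyl or (methylthio)carbonyl group on the end nitrogen; the card was counted without this reaction, of which the same holds. The level is ωB97M-V/def2-TZVP//B3LYP-D3(BJ)/def2-SVP in the gas phase, the energies are electronic, and a barrier counts from the minimum at the reactant end of the path. On the card the middle eight tenths of the barriers run from 4.8 kcal/mol to 5.7 kcal/mol, around a median of 5.1 kcal/mol: that median is the estimate for this reaction. With each member left out in turn, the median of the others misses its barrier by 0.4 kcal/mol on the mean and comes within two kcal/mol for 100% of them. Computed for this reaction itself, the barrier is 4.7 kcal/mol. This barrier lies at the lower edge of the span in which eight of ten of the card's barriers lie. The estimate is 0.4 kcal/mol too high; this miss is about as large as the card's mean error, 0.4 kcal/mol. At the saddle point, for C1-O2 the card's middle eight tenths run from 2.28 Å to 2.31 Å; the median of all, 2.30 Å, is the estimate; the calculated length, 2.29 Å, lies 0.01 Å from it. By how far its bonds have changed, this is an early transition state.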